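A student asks: when this fluorinated diene meets this aldehyde, which diene end takes the carbonyl carbon, and how high is each barrier?

Start with what is drawn. The diene is `F[C:8]([CH:1]=[CH2:5])=[CH2:3]`. Its fluorine sits on C8, an inner carbon, and C8 is double-bonded to the end carbon C3. C8 is also joined to C1, and C1 is double-bonded to the other end carbon, C5. The aldehyde is `Fc1ccc(C[CH:4]=[O:7])cc1`. Its carbonyl group is C4 and O7, and C4 carries a methylene group that links it to a fluorinated benzene ring.

The carbonyl group can add across the diene ends in two ways. The meta paths run like this: `F[C:8]([CH:1]=[CH2:5])=[CH2:3].Fc1ccc(C[CH:4]=[O:7])cc1>>Fc1ccc(C[C@@H:4]2[CH2:3][C:8](F)=[CH:1][CH2:5][O:7]2)cc1`. There C3-C4 forms and C5-O7 forms. The para paths run like this: `F[C:8]([CH:1]=[CH2:5])=[CH2:3].Fc1ccc(C[CH:4]=[O:7])cc1>>Fc1ccc(C[C@@H:4]2[CH2:5][CH:1]=[C:8](F)[CH2:3][O:7]2)cc1`. There C5-C4 forms and C3-O7 forms. Both ways give a six-membered ring holding O7. C8-C1 rises to a double bond. C3-C8 drops to a single bond, C1-C5 drops to a single bond and C4-O7 drops to a single bond. Each way comes in an endo and an exo form, which gives four paths. The reacting atoms form a ring of six atoms at each transition state.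

From the structures one would expect the fluorine on C8 to steer the regiochemistry. The forecaster reasoned that C4 would be the electrophilic end of the carbonyl group. It expected that fluorine would enlarge the orbital coefficient on C3 and make C8 the atom best able to carry positive charge. The forecaster argued that bonding C4 to C3 would leave positive character on the allyl part holding C8, where the fluorine lone pairs could stabilise it. Bonding C4 to C5 would leave that charge on C1 and C3, and fluorine could then act only inductively. The meta paths should therefore lie below the para paths by a clear margin, for endo and for exo alike. The forecaster reasoned that the aryl ring could reach back over the diene in the endo form. Endo should then come slightly below exo for each regiochemistry, and that gap should be the smaller of the two.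

The level is ωB97M-V/def2-TZVP//B3LYP-D3(BJ)/def2-SVP in the gas phase, the energies are given in electronic energy and a barrier is counted from the separated molecules, unless something else is named. The blind forecast that the barriers would rise in the order the endo meta path, the exo meta path, the endo para path and the exo para path holds as far as the calculation tells them apart: in rising order of the barrier in electronic energy above the separated molecules at ωB97M-V/def2-TZVP//B3LYP-D3(BJ)/def2-SVP in the gas phase: the endo meta path, 22.5 kcal/mol, and the exo meta path, 23.3 kcal/mol, about the same; the endo para path, 27.6 kcal/mol, and the exo para path, 28.2 kcal/mol, about the same.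

Within the meta pair, the barrier in electronic energy above the separated molecules at ωB97M-V/def2-TZVP//B3LYP-D3(BJ)/def2-SVP in the gas phase of the endo meta path and that of the exo meta path lie 0.8 kcal/mol apart, which counts as about the same, and the endo meta path and the exo meta path lie too close to name a winner. Between the two regiochemistries, the barrier in electronic energy above the separated molecules at ωB97M-V/def2-TZVP//B3LYP-D3(BJ)/def2-SVP in the gas phase of the endo para path lies 5.1 kcal/mol above that of the endo meta path. The barrier in electronic energy above the separated molecules at ωB97M-V/def2-TZVP//B3LYP-D3(BJ)/def2-SVP in the gas phase of the exo para path lies 5.7 kcal/mol above that of the endo meta path.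

What do the saddle points look like? Charges are IAO charges and bond orders are Wiberg bond orders in the IAO basis, at B3LYP-D3(BJ)/def2-SVP. Take the paths in turn, starting from 2.05 Å for C3-C4 and 2.02 Å for C5-O7 at the transition state of the endo meta path. Next comes 2.03 Å for C3-C4 and 2.06 Å for C5-O7 at the transition state of the exo meta path. At the transition state of the exo meta path, C3-C4 is further along than C5-O7. The para side brings 2.03 Å for C5-C4 and 2.05 Å for C3-O7 at the transition state of the exo para path. Beside it stands 2.01 Å for C5-C4 and 2.06 Å for C3-O7 at the transition state of the endo para path. The transition state is central in all four paths.

Now the diene ends, C3 and C5. The endo meta geometry comes with a charge of -0.34 e on C3 at the transition state of the endo meta path and a charge of -0.12 e on C5. On the same two atoms stand a charge of -0.28 e on C5 at the transition state of the endo para path and a charge of -0.17 e on C3.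

Now the products. In rising order of the reaction energy in electronic energy between the separate, relaxed molecules of the two sides at ωB97M-V/def2-TZVP//B3LYP-D3(BJ)/def2-SVP in the gas phase: the endo meta path, -28.5 kcal/mol, and the exo meta path, -28.4 kcal/mol, about the same; the endo para path, -27.1 kcal/mol, and the exo para path, -26.8 kcal/mol, about the same.

Does the reaction energy go along with the barrier here?

Among the four paths, in every pair that differs in both, the lower barrier in electronic energy above the separated molecules at ωB97M-V/def2-TZVP//B3LYP-D3(BJ)/def2-SVP in the gas phase goes with the lower reaction energy between the separate, relaxed molecules of the two sides.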